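A: Here is the step: `CC(C)(C)[C:1]#[N+:4][CH-:8]/[C:2](C)=[N:5]/C>>CC(C)(C)[c:1]1[n:5](C)[c:2](C)[cH:8][n:4]1`. One new bond has to form, C1-N5, and no bond breaks outright.

B: Which atoms does that join, and what do they carry?

A: C1 carries the tert-butyl group and N5 carries a methyl group. In the reactant they are the two ends of an open chain of five atoms: C1, N4, C8, C2, N5. Closing the chain joins those ends.

B: And the bonds inside the chain?

A: As drawn, C1-N4 is a triple bond in the reactant and a double bond in the product. C2-N5 drops to a single bond. C8-C2 rises to a double bond.

B: Where do the formal charges stand?

A: In the reactant N4 bears the plus and its neighbour C8 the minus, so the drawn structure is neutral overall. C8 also carries one hydrogen, and C2 carries the second methyl group. The product is drawn with no formal charges.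

B: Does anything leave, or does a hydrogen shift?

A: Nothing leaves. The hydrogen stays on C8, each methyl group stays on its atom, and every atom of the reactant is in the product. The change is a ring closure within one molecule.

B: What ring comes out?

A: The product has a five-membered ring of C1, N5, C2, C8 and N4. N5 now has three single bonds, to C1, to C2 and to its methyl group, and N4 has two ring neighbours, C1 and C8. N5 lies between the two substituted carbons, C1 and C2, and C8 keeps its hydrogen.

B: So how high is the saddle point between these two structures?

A: Each number in a solvent rests on single points at the gas-phase geometries, in electronic energy at B3LYP-D3(BJ)/def2-SVP, and is set against the gas phase; the barrier is counted from the minimum at the reactant end of the path; up to 0.5 kcal/mol counts as about the same. For this closure the calculation finds a barrier of 1.1 kcal/mol in the gas phase.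

B: With the conductor-like model, acetonitrile raises the barrier by 0.9 kcal/mol; toluene raises it by 0.4 kcal/mol: the second counts as about the same as in the gas phase.

A: With SMD, acetonitrile raises the barrier by 0.9 kcal/mol; toluene raises it by 0.5 kcal/mol: the second counts as about the same as in the gas phase.

B: For each solvent the two continuum models, the conductor-like one and SMD, give barriers within 0.5 kcal/mol of each other.

A: The charges are IAO charges.

B: The labelled atoms are C1, the carbon with the tert-butyl group, N4, the nitrogen beside it, C8, the carbon with the hydrogen, C2, the carbon with a methyl group, and N5, the nitrogen with a methyl group; at them C1-N5 forms, and C1-N4, C2-N5 and C8-C2 change their order.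

A: At the transition state the labelled atoms bear about as much charge, signs aside, as at the reactant end of the path. Of every 100 steps computed alike whose labelled atoms bear about as much charge, signs aside, at the transition state, acetonitrile in the conductor-like model lowers the barrier in 46, leaves it about the same in 36 and raises it in 18: this step is one of the 18 with the higher barrier; in SMD acetonitrile raises this step's barrier.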